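`COC/[N:6]=[C:1](\C)[O:5][C:3](C)=O>>COC[N:6]([C:1](C)=[O:5])[C:3](C)=O`

`COC(=O)c1ccc(/[N:6]=[C:1](\C)[O:5][C:3](C)=O)cc1>>COC(=O)c1ccc([N:6]([C:1](C)=[O:5])[C:3](C)=O)cc1`

Taken from left to right as drawn, the one reaction is a Mumm rearrangement and so is the other.

Both members share one core of four atoms, N6, C1, O5 and C3, and the bonds between these atoms change in the same way. On the left-hand side of each reaction, N6 is doubly bonded to C1, C1 carries a methyl group and is singly bonded to O5, and O5 is singly bonded to C3, the carbonyl carbon of an acetyl group. On the right-hand side, N6 carries two acetyl groups: one has C1 as its carbonyl carbon and O5 as its carbonyl oxygen, and the other has C3 as its carbonyl carbon. The right-hand side has a bond that the left-hand side lacks, N6-C3, and O5-C3 is gone. C1-O5 rises to a double bond, and C1-N6 drops to a single bond. The two reactions differ in one group, the group on N6, and on both sides of each reaction it stands on this atom, whose bonds change. In the methoxymethyl member, N6 is bonded to a methylene carbon that carries a methoxy group. In the 4-(methoxycarbonyl)phenyl member, N6 is bonded to a carbon of a benzene ring, and the methoxycarbonyl group lies further off, at the para position of that ring.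

Gas phase and electronic energy are common to the four reaction energies; structures are not part of the comparison: reactants and products are those optimised at B3LYP-D3(BJ)/def2-SVP for both levels; lower means more negative or less positive, and a lower member is named only where the two differ by more than 1.0 kcal/mol; right-hand side less left-hand side, taken between the reactant and the product, each at its lowest located minimum: that is either member's reaction energy.

The methoxymethyl member's reaction energy at B3LYP-D3(BJ)/def2-SVP amounts to -20.4 kcal/mol, the 4-(methoxycarbonyl)phenyl member's to -13.2 kcal/mol, so that the methoxymethyl member lies 7.2 kcal/mol lower.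

At B3LYP-D3(BJ)/def2-TZVP, -17.9 kcal/mol is computed as the reaction energy of the methoxymethyl member, -10.9 kcal/mol as that of the 4-(methoxycarbonyl)phenyl member, so that the methoxymethyl member lies 7.0 kcal/mol lower.

The 4-(methoxycarbonyl)phenyl member's reaction energy less the methoxymethyl member's equals the energy of an exchange on paper, in which the 4-(methoxycarbonyl)phenyl member's reaction runs forwards and the methoxymethyl member's backwards.

Putting B3LYP-D3(BJ)/def2-TZVP in place of B3LYP-D3(BJ)/def2-SVP shifts the methoxymethyl member's reaction energy by +2.5 kcal/mol and the 4-(methoxycarbonyl)phenyl member's by +2.3 kcal/mol; the difference between the two changes by 0.2 kcal/mol, from +7.2 kcal/mol to +7.0 kcal/mol.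

The count for this class covers 136 pairs built from 109 reactions: a reaction energy shifts by 1.8 kcal/mol in the median, a difference by 0.4 kcal/mol (sizes only); eight in ten differences change by 0.9 kcal/mol at most; a lower member can be named at B3LYP-D3(BJ)/def2-SVP in 96 pairs: at B3LYP-D3(BJ)/def2-TZVP the same member is lower in 92, the other in none, and the call is too close in 4; this pair is part of that count.

On a further pair from this class, carry the difference at B3LYP-D3(BJ)/def2-SVP over unchanged; eight times out of ten the difference at B3LYP-D3(BJ)/def2-TZVP lies within 0.9 kcal/mol of that; in 92 of the 96 ranked pairs the lower member stays the same; one reaction energy alone shifts by 1.8 kcal/mol in the median, at least double the 0.4 kcal/mol of a difference; whether either level is right in itself, these counts do not say.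

This pair: a change of 0.2 kcal/mol in the difference, within the 0.9 kcal/mol that covers eight pairs in ten; and the methoxymethyl member keeps the lower reaction energy from B3LYP-D3(BJ)/def2-SVP to B3LYP-D3(BJ)/def2-TZVP.

How often such an estimate holds was counted on some computed cases of the class; for further cases it may hold less often.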